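How high is the barrier to this ring closure? Let us put the step on the board as drawn: `[c:3]1c(c(C(c2ccccc2)c2ccccc2)cc(c1OC[CH:7]=[CH2:5])C(/C=C/c1cc(ccc1)[N+]([O-])=O)=O)OC>>c1c(cccc1)C(c1ccccc1)c1cc(C(=O)/C=C/c2cc([N+]([O-])=O)ccc2)c2OC[C@H:7]([c:3]2c1OC)[CH2:5]`. The change drawn is an attack of an aryl radical on an allyl group that closes a five-membered ring.

In the reactant, C3 is the aryl ring carbon that carries the unpaired electron, and its two ring neighbours bear the methoxy group and the allyloxy group. Moving round the ring, we meet the enone carbonyl group next to the allyloxy carbon and the diphenylmethyl group next to the methoxy carbon. C7 is the inner alkene carbon of the allyl group, and C5 is its terminal methylene carbon. One bond has to form, C7-C3, and C5-C7 becomes a single bond. In the product, a five-membered ring is fused to the benzene ring. C5 is a methylene radical attached to C7, outside the new ring.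

What do we want to know about the transition state? How close are C3 and C7 there, and how much has the alkene bond stretched? The calculation finds C7-C3 at 2.31 Å in the transition structure, alongside a C5-C7 distance of 1.35 Å in the transition structure. For the alkene bond, we set a C5-C7 distance of 1.32 Å in the path's first minimum beside C5-C7 measuring 1.49 Å at the end of the path. The new ring has C7-C3 at 1.52 Å at the path's product end.

For the energies, gas-phase free energy (Grimme's treatment of low modes, 298 K, 1 atm) is meant, counted from the starting minimum. The origin of both energies and geometries is the neural network potential OrbMol v2.

So how high is the barrier we asked about? The ring closure faces a barrier of 4.5 kcal/mol. And where does the step finish? The computation finds a reaction energy of -30.4 kcal/mol, between the two end minima. The path started from a single starting conformer. The potential was trained to match ωB97M-V in def2-TZVPD.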